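When these two molecules reach the saddle point, does each of the two new carbon-carbon bonds already exist, or only one of them? Let us put the reaction on the board as drawn: `O=[C:1]=[C:7](Cl)Cl.CC(C)(c1ccoc1)[C:2]#[CH:9]>>CC(C)(c1ccoc1)[C:2]1=[CH:9][C:7](Cl)(Cl)[C:1]1=O`. As drawn, from left to right, this step is a [2+2] cycloaddition of a ketene with an alkyne to a cyclobutenone. Partner A is `O=[C:1]=[C:7](Cl)Cl`, which bears C1 and C7, and partner B is `[CH:9]#[C:2]C(C)(C)c1ccoc1`, which bears C2 and C9.

Let us read the reacting atoms one at a time. C1 carries the oxygen, and C7 carries two chlorines. C2 carries a carbon with two methyl groups and the furan ring, while C9 carries a single hydrogen. Two bonds form, C7-C9 and C1-C2, and the product holds a four-membered ring. C7-C1 drops to a single bond. C2-C9 is drawn triple in partner B and double in the product.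

Now we go to the saddle point itself. What separates the atoms that have to join? The optimised structure has lengths of 2.82 Å for C7-C9 and 1.72 Å for C1-C2 at the transition state. For comparison, the product has C7-C9 measuring 1.51 Å at the product end of the path and C1-C2 measuring 1.50 Å.

Distances alone leave open how far each bond has come, so we need bond orders, and here charges are IAO charges and bond orders are Wiberg bond orders in the IAO basis, at B3LYP-D3(BJ)/def2-SVP. The saddle point carries a C7-C9 bond order of 0.14 at the transition state and a C1-C2 bond order of 0.55. At the transition state, C1-C2 is further along than C7-C9. In terms of progress, C7-C9 stands at 14% of its change in bond order at the transition state, and C1-C2 stands at 55% of its change in bond order. On average the two forming bonds stand at 34% of their change in bond order, and the saddle point is early. And the two multiple bonds? The same structure has a C7-C1 bond order of 1.41 at the transition state and a C2-C9 bond order of 2.30.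

What motion carries the system across? We find a single imaginary frequency of 125i cm-1, and of the stretching of the two forming bonds in the imaginary mode, C1-C2 makes up 100%.

Which partner gives electrons? The frontier orbitals offer two pairings: the gap from the HOMO of partner A to the LUMO of partner B at B3LYP-D3(BJ)/def2-SVP, 6.7 eV, is larger than the gap from the HOMO of partner B to the LUMO of partner A at B3LYP-D3(BJ)/def2-SVP, 3.8 eV. At the saddle point, partner B has given up 0.27 e of charge at the transition state, and partner A has taken up 0.27 e of charge at the transition state.

For the energies that come next, energies are given in electronic energy at ωB97M-V/def2-TZVP//B3LYP-D3(BJ)/def2-SVP in the gas phase and a barrier is counted from the separated molecules, unless something else is named. What does it cost to bend each partner into shape, and what does their contact return? Here the 28.1 kcal/mol of electronic energy to distort partner A, the 8.6 kcal/mol of electronic energy to distort partner B and the electronic interaction energy of -27.9 kcal/mol between them add up to the barrier of 8.8 kcal/mol in electronic energy above the separated molecules at B3LYP-D3(BJ)/def2-SVP in the gas phase.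

How high is the step, then? For the height we take a 17.0 kcal/mol barrier above the separated molecules, in electronic energy at ωB97M-V/def2-TZVP//B3LYP-D3(BJ)/def2-SVP in the gas phase. And where does the step end? Its end point comes with a reaction energy that comes to -57.7 kcal/mol between the separate, relaxed molecules of the two sides, in electronic energy at ωB97M-V/def2-TZVP//B3LYP-D3(BJ)/def2-SVP in the gas phase.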